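`CS(=O)(=O)[N:1]=[N+:6]=[N-:5].COC(OC)[C:3]#[CH:8]`

What does exchanging the allyl group on N1 of an azide for a methylsulfonyl group do to the barrier of its cycloaddition to an acetal-bearing alkyne?

The methylsulfonyl member is drawn as `CS(=O)(=O)[N:1]=[N+:6]=[N-:5].COC(OC)[C:3]#[CH:8]>>COC(OC)[c:3]1[n:1](S(C)(=O)=O)[n:6][n:5][cH:8]1`, and the allyl member starts from `C=CC[N:1]=[N+:6]=[N-:5]` with the same alkyne, `[CH:8]#[C:3]C(OC)OC`. The varied group sits directly on N1, an atom that gains a bond: N1-C3 forms. At the other end of the azide, N5 is the terminal nitrogen, and N5-C8 forms. C3 carries the acetal carbon with its two methoxy groups, and C8 carries a hydrogen. N1 is bonded to sulfur in one member and to a methylene carbon in the other.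

The forecaster reasoned that the sulfonyl group would pull electron density out of the azide. It reasoned that N5 should become more electrophilic, and that donation from the alkyne into the azide should grow stronger. The forecaster expected no such activation from the allyl group, which it judged to be a plain alkyl substituent. The forecaster thought that the azide should also bend toward the transition state at a lower cost in the sulfonyl case. It expected the methylsulfonyl member to have the lower barrier, and it guessed a gap between the two.

Unless something else is named, barriers are counted from the separated molecules and given in electronic energy, in the gas phase, at ωB97M-V/def2-TZVP//B3LYP-D3(BJ)/def2-SVP. The blind forecast that the methylsulfonyl member would have the lower barrier does not hold: the barrier in electronic energy above the separated molecules at ωB97M-V/def2-TZVP//B3LYP-D3(BJ)/def2-SVP in the gas phase for the methylsulfonyl member, 16.7 kcal/mol, is higher than that for the allyl member, 14.8 kcal/mol. On the size of the gap, the blind forecast of 3.0 kcal/mol for the gap by which the methylsulfonyl member would lie below the other, both barriers taken in electronic energy above the separated molecules at ωB97M-V/def2-TZVP//B3LYP-D3(BJ)/def2-SVP in the gas phase, came out 4.9 kcal/mol too large. In the calculation, the barrier in electronic energy above the separated molecules at ωB97M-V/def2-TZVP//B3LYP-D3(BJ)/def2-SVP in the gas phase of the allyl member lies 1.9 kcal/mol below that of the methylsulfonyl member. For comparison, the barrier in electronic energy above the separated molecules at B3LYP-D3(BJ)/def2-SVP in the gas phase for the methylsulfonyl member, 8.1 kcal/mol, and that for the allyl member, 7.7 kcal/mol, are about the same.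

The next question is the transition states. By bond order is meant the Wiberg bond order in the IAO basis, by charge the IAO charge, at B3LYP-D3(BJ)/def2-SVP. N1 carries the changed group, and the bond to ask about at this atom is N1-C3. N1-C3 at the transition state of the allyl member, 2.16 Å, is shorter than that bond at the transition state of the methylsulfonyl member, 2.20 Å. The other forming bond joins the terminal nitrogen to C8. N5-C8 at the transition state of the methylsulfonyl member, 2.14 Å, is shorter than that bond at the transition state of the allyl member, 2.20 Å. Each member's two bonds can then be weighed against each other: N5-C8 and N1-C3 are about equally far along at the transition state of the methylsulfonyl member, and N1-C3 and N5-C8 are about equally far along at the transition state of the allyl member. As for the position on the path, the transition state is early in both members.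

The step ends at `COC(OC)c1cnnn1S(C)(=O)=O` for one member and at `C=CCn1nncc1C(OC)OC` for the other. The reaction energy in electronic energy between the separate, relaxed molecules of the two sides at ωB97M-V/def2-TZVP//B3LYP-D3(BJ)/def2-SVP in the gas phase for the methylsulfonyl member, -68.2 kcal/mol, is higher than that for the allyl member, -80.2 kcal/mol.

Now the charges on the reacting atoms. At the atom that bears the changed group, the charge on N1 at the transition state of the allyl member, -0.19 e, is more positive than that at the transition state of the methylsulfonyl member, -0.46 e. Its partner across the forming bond is C3, and here the charge on C3 at the transition state of the methylsulfonyl member, -0.01 e, is more positive than that at the transition state of the allyl member, -0.04 e. At the terminal nitrogen, the charge on N5 at the transition state of the methylsulfonyl member, -0.11 e, is more positive than that at the transition state of the allyl member, -0.17 e.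

Does the charge on N5 at the transition state go along with the barrier here?

In this pair the lower barrier in electronic energy above the separated molecules at ωB97M-V/def2-TZVP//B3LYP-D3(BJ)/def2-SVP in the gas phase goes with the more negative charge on N5 at the transition state.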